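A: Start with the drawing, `C/[CH:1]=[CH:3]\[CH2:4][B:8](C)C>>C[C@H:1]([CH:3]=[CH2:4])[B:8](C)C`. On the left, boron carries two methyl groups and sits on C4, a methylene carbon joined to C3. C1 carries a methyl group and is double-bonded to C3.

B: And on the right?

A: Boron sits on C1, beside the methyl group, and C4 has become a terminal methylene end. B8-C1 forms and B8-C4 breaks. C3-C1 drops to a single bond, and C4-C3 rises to a double bond.

B: What kind of step do we call that?

A: The step drawn here, read from left to right, is a 1,3-borotropic shift of an allylboron compound.

B: What would one expect for the climb, from the structures alone?

A: The forecaster reasoned that the empty p orbital on boron would reach both allyl ends at once. It expected a small reorganization of the geometry. The methyl group on C1 should raise the energy of the transition state as boron approaches, and it should also stabilise positive character at C1.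

B: And the balance between the two sides?

A: Loss of alkene substitution should cost some stability. Relief of the cis arrangement should offset part of that cost, and the forecaster mistakenly thought that boron on the more substituted carbon should help too, though boron in fact prefers the less substituted carbon. The forecaster concluded that the product would lie above the reactant.

B: Then let us have the calculation. What are its terms?

A: Energies are given in electronic energy at ωB97M-V/def2-TZVP//B3LYP-D3(BJ)/def2-SVP in the gas phase, unless something else is named, and a barrier is counted from the reactant at its lowest located minimum. The calculation gives the step a barrier in electronic energy above the reactant at its lowest located minimum at ωB97M-V/def2-TZVP//B3LYP-D3(BJ)/def2-SVP in the gas phase that comes to 14.7 kcal/mol. The blind forecast of 14.0 kcal/mol for the barrier in electronic energy above the reactant at its lowest located minimum at ωB97M-V/def2-TZVP//B3LYP-D3(BJ)/def2-SVP in the gas phase lies 0.7 kcal/mol under the calculated value and counts as a hit.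

B: That is the bare electronic energy. What comes beside it?

A: Zero-point energy brings a barrier in electronic energy with zero-point energy above the reactant at its lowest located minimum at ωB97M-V/def2-TZVP//B3LYP-D3(BJ)/def2-SVP in the gas phase that comes to 15.8 kcal/mol. Next comes a barrier in enthalpy above the reactant at its lowest located minimum at ωB97M-V/def2-TZVP//B3LYP-D3(BJ)/def2-SVP in the gas phase that comes to 14.7 kcal/mol.

B: What is the free energy of activation?

A: It is the quantity that enters the rate of the step, taken between the saddle point and the reactant. For this shift we have a barrier in free energy (harmonic, 1 atm) above the reactant at its lowest located minimum at ωB97M-V/def2-TZVP//B3LYP-D3(BJ)/def2-SVP in the gas phase that comes to 19.3 kcal/mol. The low modes give a barrier in free energy (low modes after Grimme, 1 atm) above the reactant at its lowest located minimum at ωB97M-V/def2-TZVP//B3LYP-D3(BJ)/def2-SVP in the gas phase that comes to 17.9 kcal/mol. The standard state enters with a barrier in free energy (harmonic, 1 M) above the reactant at its lowest located minimum at ωB97M-V/def2-TZVP//B3LYP-D3(BJ)/def2-SVP in the gas phase that comes to 19.3 kcal/mol.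

B: And other levels on the same geometries?

A: The barrier in electronic energy above the reactant at its lowest located minimum in the gas phase, always with the saddle point and the minima on both sides as optimised at B3LYP-D3(BJ)/def2-SVP, comes to 17.2 kcal/mol at B3LYP-D3(BJ)/def2-SVP, 17.3 kcal/mol at B3LYP-D3(BJ)/6-31G(d), 13.1 kcal/mol at M06-2X/def2-TZVP, 16.3 kcal/mol at ωB97X-D/6-311+G(d,p) and 14.7 kcal/mol at ωB97M-V/def2-TZVP.

B: One of them against the geometry's own level?

A: Going from B3LYP-D3(BJ)/def2-SVP to M06-2X/def2-TZVP//B3LYP-D3(BJ)/def2-SVP, in electronic energy in the gas phase, lowers the barrier, counted from the reactant at its lowest located minimum, by 4.1 kcal/mol.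

B: And a continuum solvent?

A: Going from the gas phase to the SMD (solvation model based on density) continuum model of acetonitrile at B3LYP-D3(BJ)/def2-SVP, in electronic energy, moves the barrier, counted from the reactant at its lowest located minimum, by 0.4 kcal/mol, which counts as about the same.

B: Where does the step lead?

A: The path ends at a reaction energy in electronic energy between the minima at the two ends of the path at ωB97M-V/def2-TZVP//B3LYP-D3(BJ)/def2-SVP in the gas phase that comes to 2.4 kcal/mol. The blind forecast of 2.0 kcal/mol for the reaction energy in electronic energy between the separate, relaxed molecules of the two sides at ωB97M-V/def2-TZVP//B3LYP-D3(BJ)/def2-SVP in the gas phase lies 0.4 kcal/mol under the calculated value and counts as a hit.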